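`[BH3-:7][NH3+:6].C[C:8](C)=[N:9]c1ccc(Br)cc1`

Two methyl groups sit on C8 and a para-bromophenyl ring sits on N9 in the reaction as drawn, `[BH3-:7][NH3+:6].C[C:8](C)=[N:9]c1ccc(Br)cc1>>[BH2:7][NH2:6].C[CH:8](C)[NH:9]c1ccc(Br)cc1`. The step drawn here, read from left to right, is a transfer of two hydrogens from an amine borane to an imine. The amine borane is ammonia borane, `[BH3-:7][NH3+:6]`, drawn with a formal negative charge on the boron atom B7 and a formal positive charge on the nitrogen atom N6. B7 carries three hydrogens, among them H7, and N6 carries three hydrogens, among them H6; the other two on each atom stay where they are. The imine, `C[C:8](C)=[N:9]c1ccc(Br)cc1`, has its carbon-nitrogen double bond between C8 and N9. C8 bears no hydrogen, only its two methyl groups and N9. N9 bears no hydrogen either, only the ring, whose bromine stands on the ring carbon opposite the one bonded to N9. The two hydrogens that travel start on neighbouring atoms of one molecule and end on neighbouring atoms of the other. H7 is the one on boron: B7-H7 breaks and H7-C8 forms. H6 is the one on nitrogen: H6-N6 breaks and H6-N9 forms. C8-N9 drops to a single bond. The drawing says nothing on the sequence of these changes. New in the products are the two bonds to H7 and H6: C8 now bears the former H7 beside its two methyl groups, and N9 bears the former H6 beside its ring, in the secondary amine `CC(C)Nc1ccc(Br)cc1`. In `BN`, aminoborane, boron and nitrogen each bear two hydrogens and carry no formal charge as drawn. Geometries from B3LYP-D3(BJ)/def2-SVP; on them electronic energies in the gas phase, barriers from the separated molecules. +7.1 kcal/mol: by so much this step's barrier moves from B3LYP-D3(BJ)/def2-SVP, 5.3 kcal/mol, to ωB97M-V/def2-TZVP, 12.4 kcal/mol. That move has a median of +7.1 kcal/mol in its class (44 steps computed alike) and runs from +6.5 kcal/mol to +8.5 kcal/mol in eight of ten: this step lies inside that span. For a next step of this class computed alike: add the class's median to the barrier at B3LYP-D3(BJ)/def2-SVP and allow for 1.4 kcal/mol: so near the sum came to the barrier at ωB97M-V/def2-TZVP in eight of ten or more of these steps. Held against this step: the sum, 12.4 kcal/mol, lies 0.0 kcal/mol from the barrier at ωB97M-V/def2-TZVP, 12.4 kcal/mol: inside the allowance.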